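The forecaster thought first of the short tether in this molecule. Let us put the step on the board, labels and all: `CCO/[C:8](=[CH:1]\CCC[CH:7]=[CH2:4])[CH:5]=[CH2:3]>>CCO[C:8]1=[CH:5][CH2:3][CH2:4][C@@H:7]2CCC[C@@H:1]21`.

The step drawn here, read from left to right, is an intramolecular Diels-Alder reaction.

We read the drawing before anything else. Three methylene carbons run from C1 to C7, the ethoxy group stands on C8, and C3 and C4 are the two terminal carbons. Two bonds form: C1-C7 forms, and C3-C4 forms. Along the way C1-C8 drops to a single bond, C5-C3 drops to a single bond, C7-C4 drops to a single bond, and C8-C5 rises to a double bond. The product, drawn out, has a six-membered ring fused to a five-membered ring, and the ethoxy group stands on a ring double bond. We follow the path with the cis ring fusion.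

Let us retrace the forecaster's reasoning from the structures alone. The forecaster reasoned that the ethoxy group on C8 should act as a donor on the inner diene carbon. The forecaster expected that donor to raise the diene's highest occupied orbital and to push its largest coefficient onto C1. The forecaster judged the C7-C4 alkene to be plain and unactivated, and it thought no strong electronic pairing would pull the barrier down. It expected the tether to preorganize the two ends and to ease the entropic cost, but it also reasoned that the enthalpic cost would stay in place.

The forecaster argued that C1-C7 should be the shorter forming bond at the transition state. It reasoned that the short link should bring C1 and C7 close and that C1 should carry the largest coefficient. C3-C4 was thought to be the longer one, since it would join two unsubstituted terminal carbons and close the larger ring. The forecaster judged that neither bond should be very far along there. The forecaster concluded that the transition state should sit centrally on the path.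

That reasoning stays on the left of the board, and now we turn to the calculation. How high is the climb?

What follows is free energy (harmonic, 1 atm) at ωB97X-D/def2-TZVP on geometries from B3LYP-D3(BJ)/def2-SVP in the gas phase, with each barrier counted from the minimum at the reactant end of the path, wherever nothing else is named. On the geometries optimised at B3LYP-D3(BJ)/def2-SVP, the saddle point's and those of the minima on both sides, the barrier in free energy (harmonic, 1 atm) above the minimum at the reactant end of the path in the gas phase comes to 24.1 kcal/mol at B3LYP-D3(BJ)/def2-SVP, 27.1 kcal/mol at M06-2X/6-31G(d), 23.5 kcal/mol at PBE0-D3(BJ)/def2-TZVP, 30.0 kcal/mol at ωB97M-V/def2-TZVP and 31.0 kcal/mol at ωB97X-D/def2-TZVP. The blind forecast of 29.0 kcal/mol for the barrier in free energy (harmonic, 1 atm) above the minimum at the reactant end of the path at ωB97X-D/def2-TZVP//B3LYP-D3(BJ)/def2-SVP in the gas phase proved 2.0 kcal/mol too low, which counts as a hit.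

For the step as a whole, the calculation has a reaction energy of -35.5 kcal/mol in free energy (harmonic, 1 atm) between the minima at the two ends of the path at ωB97X-D/def2-TZVP//B3LYP-D3(BJ)/def2-SVP in the gas phase.

What does the medium do to the climb? Going from the gas phase to the SMD (solvation model based on density) continuum model of acetonitrile at B3LYP-D3(BJ)/def2-SVP, in electronic energy, moves the barrier, counted from the reactant at its lowest located minimum, by 0.2 kcal/mol: the two values count as about the same. With toluene in place of acetonitrile, going from the gas phase to the SMD (solvation model based on density) continuum model of toluene at B3LYP-D3(BJ)/def2-SVP, in electronic energy, moves the barrier, counted from the reactant at its lowest located minimum, by 0.2 kcal/mol: the two values count as about the same.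

And the shape of the path? The path runs in one stage.

Let us now look at the saddle point itself, beginning with the bond between the tethered carbons. There the optimised structure has C1-C7 at 2.33 Å at the transition state. The forecast of 2.15 Å for C1-C7 proved 0.18 Å too short.

Next we take the bond between the two terminal carbons, where the computed geometry has C3-C4 at 2.21 Å. The forecast of 2.35 Å for C3-C4 proved 0.14 Å too long, which counts as a hit. C3-C4 at the transition state, 2.21 Å, is shorter than C1-C7, 2.33 Å. The forecast that C1-C7 would be the shorter forming bond does not hold. For scale we write next to these C1-C7 at 1.55 Å at the product end of the path and C3-C4 at 1.53 Å.

We need one more convention on the board: by bond order is meant the Wiberg bond order in the IAO basis, by charge the IAO charge, at B3LYP-D3(BJ)/def2-SVP. Take the charges atom by atom. The calculation has -0.18 e on C1 at the reactant end of the path beside -0.16 e on C1 at the transition state. On the terminal carbon C3 we see -0.28 e on C3 at the reactant end of the path beside -0.24 e on C3 at the transition state.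

The old skeleton comes next: the saddle point carries a C8-C5 bond order of 1.31 and a C1-C8 bond order of 1.44. Further round the board stand a C5-C3 bond order of 1.50 and a C7-C4 bond order of 1.54.

How far have the new bonds come? C1-C7 stands at 31% of its change in bond order, and C3-C4 stands at 38% of its change in bond order. The two forming bonds have made 34% of their change in bond order on average. The blind forecast that the transition state would be central does not hold: this is an early transition state.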